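Notes to self on the hydrogen shift in the ethynyl aziridine. What the forecaster could see: the two drawn structures, the list of bonds that change, the level and the medium. What it could not see: any number from the calculation.

The reaction as drawn is `C[C@]1([C:6]#[CH:2])N[CH2:1]1>>C[C@]1([C-:6]=[CH2:2])N[CH+:1]1`. The reactant `[CH:2]#[C:6][C@]1(C)[CH2:1]N1` is a three-membered ring holding one nitrogen, with a methyl group and an ethynyl group on the same ring carbon. The other ring carbon is C1, and it carries H1. C6 is the alkyne carbon attached to the ring and C2 is the terminal one. Between reactant and product C1-H1 breaks and C2-H1 forms. The triple bond of the reactant is drawn as a double bond in the product. The product `[CH2:2]=[C-:6][C@]1(C)[CH+:1]N1` is drawn with a formal positive charge on C1 and a formal negative charge on C6. The reacting atoms make a ring of five atoms at the saddle point, H1 included.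

Now the forecast. The forecaster reasoned that H1 leaves C1 as a hydride and that the alkyne takes it up at C2. It reasoned that the product would carry a cation and a carbanion separated by a single carbon, with no solvent to help either charge. The forecaster judged the alkyne a poor acceptor for a hydride, since the negative charge would sit on carbon. In the forecaster's view the nitrogen lone pair would be the only relief for the cationic centre. The product was therefore expected to lie very high in energy above the reactant. From this the forecaster concluded that the transition state should look like the product, with a barrier expected just above the energy of the product. It also expected H1 to stand closer to C2 than to C1 at the transition state.

Now the calculation, geometry first. The bond to be broken shows C1-H1 at 1.08 Å in the reactant as the data set optimised it, and the new bond shows C2-H1 at 1.09 Å in the product as the data set optimised it. The calculation gives C2-H1 at 1.58 Å and C1-H1 at 1.48 Å at the transition state. The saddle point has a single imaginary frequency of 1818i cm-1.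

For how far each bond has changed I need a definition: the bond orders are of Wiberg's kind, in the IAO basis and the charges are IAO charges, at B3LYP-D3(BJ)/def2-SVP on the data set's geometries. The calculation gives a C1-H1 bond order of 0.53 at the transition state and a C2-H1 bond order of 0.41. As shares of the whole change: C1-H1 has made 45% of its change in bond order, and C2-H1 has made 44% of its change in bond order. The alkyne bond shows a C6-C2 bond order of 2.27. On the charges, the calculation gives a charge of -0.17 e on C1 in the reactant as the data set optimised it and a charge of 0.14 e on H1. At the saddle point it gives a charge of -0.12 e on C1 at the transition state and a charge of 0.11 e on H1.

Then the energies, with the convention noted once: barriers are counted from the reactant as the data set optimised it; unless something else is named they are given in electronic energy, in the gas phase, at ωB97X-D3/def2-TZVP. The energies at ωB97X-D3/def2-TZVP are those of the data set of Grambow, Pattanaik and Green; the set checked that the motion of the imaginary mode fits the bonds that change and reports no path followed down from the saddle point; bond orders, charges and any energy named at B3LYP-D3(BJ)/def2-SVP are ours, on the data set's geometries. The calculation gives a 126.8 kcal/mol barrier in electronic energy at ωB97X-D3/def2-TZVP in the gas phase (above the reactant as the data set optimised it). Between the two sides it gives a reaction energy of 59.3 kcal/mol in electronic energy at ωB97X-D3/def2-TZVP in the gas phase (between the two sides as the data set optimised them). For the back reaction it gives a 67.5 kcal/mol reverse barrier in electronic energy at ωB97X-D3/def2-TZVP in the gas phase (above the product as the data set optimised it).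

Verdicts, item by item. On the barrier: the blind forecast of 88.0 kcal/mol for the barrier in electronic energy at ωB97X-D3/def2-TZVP in the gas phase (above the reactant as the data set optimised it) came out 38.8 kcal/mol too low. On the position of the saddle point: the blind forecast that the transition state would be late does not hold: the saddle point is central. On the forming bond: the blind forecast of 1.32 Å for C2-H1 at the transition state came out 0.26 Å too short. On the breaking bond: the forecast of 1.48 Å for C1-H1 came out exactly right, which counts as a hit.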